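`O=C1CC[N+:3](=[CH2:5])[N-:1]1.C[C:4]#[C:7]CO>>C[C:4]1=[C:7](CO)[CH2:5][N:3]2CCC(=O)[N:1]21`

`O=C1CC[N+:3](=[CH2:5])[N-:1]1.CC[C:7]#[C:4]C>>CC[C:7]1=[C:4](C)[N:1]2C(=O)CC[N:3]2[CH2:5]1`

The two reactions shown share their class: either one, taken from left to right as drawn, is a 1,3-dipolar cycloaddition of an azomethine imine to an alkyne.

Both reactions have the same molecule on the left-hand side: a five-membered ring in which N3 carries a positive formal charge and a double bond to the methylene carbon C5, while its ring neighbour N1 carries a negative formal charge and is bonded to the carbonyl carbon. The second molecule on that side is, in each case, an alkyne whose triple bond joins C4 and C7, with a methyl group on C4. In the hydroxymethyl member C7 bears a hydroxymethyl group; in the ethyl member it bears an ethyl group. The right-hand side of each reaction is one molecule without formal charges: two five-membered rings sharing the N1-N3 bond, the new ring consisting of N1, N3, C5, C7 and C4. In both reactions two bonds form, C5-C7 and N1-C4. No bond is gone outright: C5-N3 drops to a single bond, and C7-C4, triple on the left, is double on the right. The changed group is attached to C7 on both sides, directly on an atom whose bonds change. The carbon bonded to C7 is a methylene in both members; the difference lies one atom further off: a hydroxyl group in the hydroxymethyl member, a methyl group in the ethyl member.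

At neither level is a structure relaxed again: reactants and products stand as optimised at B3LYP-D3(BJ)/def2-SVP; one definition serves both members: right-hand side less left-hand side, taken between the separate, relaxed molecules of the two sides; reaction energies are ranked with their signs, the more negative being the lower, and not ranked at 1.0 kcal/mol or less apart; neither the kind of energy nor the medium changes: each number is an electronic reaction energy in the gas phase.

For the reaction energy at M06-2X/def2-TZVP the calculation returns -56.5 kcal/mol for the hydroxymethyl member and -54.0 kcal/mol for the ethyl member: the hydroxymethyl member is lower in reaction energy by 2.5 kcal/mol.

The hydroxymethyl member has a reaction energy of -60.4 kcal/mol at ωB97M-V/def2-TZVP, the ethyl member one of -58.1 kcal/mol; the hydroxymethyl member's reaction energy is the lower of the two, by 2.3 kcal/mol.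

The ethyl member's reaction energy less the hydroxymethyl member's equals the energy of an exchange on paper, in which the ethyl member's reaction runs forwards and the hydroxymethyl member's backwards.

Between M06-2X/def2-TZVP and ωB97M-V/def2-TZVP the shifts in reaction energy are -3.9 kcal/mol for the hydroxymethyl member, -4.1 kcal/mol for the ethyl member; the difference between the two changes by 0.2 kcal/mol, from +2.5 kcal/mol to +2.3 kcal/mol.

From 257 reactions of this class 263 pairs were formed and counted: by size, reaction energies shift by 3.2 kcal/mol in the median and differences change by 0.3 kcal/mol; eight in ten differences change by no more than 0.6 kcal/mol; ranking is possible at M06-2X/def2-TZVP for 212 pairs: at ωB97M-V/def2-TZVP the ranking comes out the same in 202, opposite in none, too close to call in 10; the pairs counted for the class include this pair.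

In the case of one more pair from this class, take the difference at ωB97M-V/def2-TZVP to be its value at M06-2X/def2-TZVP: within 0.6 kcal/mol of that value eight times out of ten; the lower member stays the lower in 202 of 212 pairs that can be ranked; a difference changes by 0.3 kcal/mol in the median, a reaction energy on its own shifts by 3.2 kcal/mol: at least twice as much; agreement between the two settings is counted; the accuracy of either level is a separate matter.

The rule, applied to this pair, misses by 0.2 kcal/mol, within the 0.6 kcal/mol allowed; the ranking is the same both times: the hydroxymethyl member lies lower at M06-2X/def2-TZVP and at ωB97M-V/def2-TZVP.

How often such an estimate holds was counted on some computed cases of the class; for further cases it may hold less often.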